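Study notes: one vinyl diazo ester, four terminal alkynes. Structures before anything else. The diazo partner is the same in all four members, `C=C[C:1](C(=O)OC)=[N+:8]=[N-:4]`: C1 carries an ester group and a vinyl group, C1 is double-bonded to N8, and N4 is the end nitrogen. The alkyne of the methoxymethyl member is `COCC[C:6]#[CH:2]`: C2 is the terminal carbon with its hydrogen, and C6 carries the chain. So the ester and the vinyl group sit together on one reacting atom of the diazo partner, C2 bears a hydrogen and nothing else, and the varied group lies beyond C6.

The whole change as drawn: `C=C[C:1](C(=O)OC)=[N+:8]=[N-:4].COCC[C:6]#[CH:2]>>C=C[C@:1]1(C(=O)OC)[N:8]=[N:4][C:6](CCOC)=[CH:2]1`. Two bonds form, C1-C2 and N4-C6, and the reacting atoms make a ring of five atoms at the transition state. C1-N8 drops to a single bond, and the triple bond C2-C6 ends up double. The product `C=C[C@@:1]1(C(=O)OC)[CH:2]=[C:6](CCOC)[N:4]=[N:8]1` has C1 as a ring carbon holding the ester and the vinyl group, and C6 as the ring carbon holding the chain.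

What differs is the group on C6, and in all four members C6 is bonded to a methylene carbon. Read outward from that methylene. In the methoxymethyl member, `[CH:2]#[C:6]CCOC`, a second methylene comes next and then the oxygen with its methyl group. In the ethoxy member, `[CH:2]#[C:6]COCC`, the oxygen is bonded directly to the methylene on C6 and carries an ethyl group. The 3-furyl member, `[CH:2]#[C:6]Cc1ccoc1`, has a furan ring on that methylene, attached through a ring carbon that is not bonded to the ring oxygen. The oxazol-2-yl member, `[CH:2]#[C:6]Cc1ncco1`, has an oxazole ring there, attached through the carbon that stands between the ring nitrogen and the ring oxygen. That makes two pairs as drawn: two open-chain ethers and two five-membered rings. The methylene stands between C6 and the varied part in every member, so the difference touches no reacting atom directly.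

What would the structures alone lead one to expect? The forecaster reasoned that the ester would leave the diazo partner electron-poor. It reasoned that the alkyne would then supply the electrons, and that anything draining density from C6 would raise the barrier. The forecaster judged that the question would come down to how strongly each group pulled on the methylene by induction. It expected a smaller extra help from contact between a flat ring and the diazo unit. The forecaster expected that the methoxymethyl member would have the lowest barrier, with its alkyne close to a plain alkyl chain. The 3-furyl member should come second, with a mild pull from an electron-rich ring and some contact gained by the flat ring. The forecaster thought that the oxazol-2-yl member would come third because a ring carbon flanked by nitrogen and oxygen should drain the methylene harder than furan. The ethoxy member should have the highest barrier, with an oxygen right on the methylene and no flat ring to compensate.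

Now the numbers. Unless the sentence names something else, read every energy as electronic energy at ωB97M-V/def2-TZVP on geometries from B3LYP-D3(BJ)/def2-SVP in the gas phase and every barrier as measured from the separated molecules. The blind forecast that the barriers would rise in the order the methoxymethyl member, the 3-furyl member, the oxazol-2-yl member and the ethoxy member does not hold: in rising order of the barrier in electronic energy above the separated molecules at ωB97M-V/def2-TZVP//B3LYP-D3(BJ)/def2-SVP in the gas phase: the oxazol-2-yl member, 19.2 kcal/mol, and the ethoxy member, 19.4 kcal/mol, and the 3-furyl member, 19.5 kcal/mol, about the same; the methoxymethyl member, 21.2 kcal/mol. For scale, the calculation gives a range of 2.0 kcal/mol between the lowest and the highest value of the barrier in electronic energy above the separated molecules at ωB97M-V/def2-TZVP//B3LYP-D3(BJ)/def2-SVP in the gas phase in the series.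

Does the energy of the whole ring closure vary along with the barrier? The calculation finds a reaction energy of -42.3 kcal/mol in electronic energy between the separate, relaxed molecules of the two sides at ωB97M-V/def2-TZVP//B3LYP-D3(BJ)/def2-SVP in the gas phase for the methoxymethyl member. Next comes a reaction energy of -45.0 kcal/mol in electronic energy between the separate, relaxed molecules of the two sides at ωB97M-V/def2-TZVP//B3LYP-D3(BJ)/def2-SVP in the gas phase for the 3-furyl member. Then there is a reaction energy of -45.2 kcal/mol in electronic energy between the separate, relaxed molecules of the two sides at ωB97M-V/def2-TZVP//B3LYP-D3(BJ)/def2-SVP in the gas phase for the oxazol-2-yl member. Beside these stands a reaction energy of -43.3 kcal/mol in electronic energy between the separate, relaxed molecules of the two sides at ωB97M-V/def2-TZVP//B3LYP-D3(BJ)/def2-SVP in the gas phase for the ethoxy member.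

Now the saddle points, and how far the bonds have come there. One convention goes first: the bond orders are of Wiberg's kind, in the IAO basis, at B3LYP-D3(BJ)/def2-SVP. The transition state is early in all four members. The forming bonds stand at 2.22 Å for C1-C2 and 2.20 Å for N4-C6 at the transition state of the methoxymethyl member and 2.23 Å for C1-C2 and 2.16 Å for N4-C6 at the transition state of the 3-furyl member. The optimised structures of the other two members have 2.23 Å for C1-C2 and 2.19 Å for N4-C6 at the transition state of the oxazol-2-yl member and 2.21 Å for C1-C2 and 2.19 Å for N4-C6 at the transition state of the ethoxy member.

Bond orders give a second view of the same saddle points. C1-C2 has covered 30% of the way to its product bond order at the transition state of the methoxymethyl member, and N4-C6 has covered 29% of the way to its product bond order. Then, C1-C2 has covered 30% of the way to its product bond order at the transition state of the 3-furyl member, and N4-C6 has covered 30% of the way to its product bond order. Next, C1-C2 has covered 30% of the way to its product bond order at the transition state of the oxazol-2-yl member, and N4-C6 has covered 28% of the way to its product bond order. Beside these, C1-C2 has covered 31% of the way to its product bond order at the transition state of the ethoxy member, and N4-C6 has covered 28% of the way to its product bond order.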